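Which groups sit on the reacting atoms? In `COc1cccc([C:5]#[N+:3][O-:4])c1`, C5 carries a benzene ring with a methoxy group in the meta position, C5 is bonded to N3, and N3 is bonded to O4. In `C[C:1]#[C:6]Br`, C1 bears a methyl group, C6 bears a bromine, and a triple bond joins the two.

What do these partners make? The step as drawn is `COc1cccc([C:5]#[N+:3][O-:4])c1.C[C:1]#[C:6]Br>>COc1cccc(-[c:5]2[n:3][o:4][c:6](Br)[c:1]2C)c1`. The two new bonds are C5-C1 and O4-C6, and the product carries a ring of five atoms. The step drawn here, read from left to right, is a 1,3-dipolar cycloaddition of a nitrile oxide to an alkyne.

What could be foreseen from the structures? One would expect a barrier in the usual range for a nitrile oxide meeting a substituted alkyne. The forecaster reasoned that an internal alkyne should give a barrier above that of a terminal one. It reasoned that the bromine on C6 should lower the barrier by polarising the triple bond. The forecaster expected a strongly negative reaction energy. It reasoned that two new sigma bonds should replace two pi bonds and that the new ring should be aromatic.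

How high is the climb? The setting, unless another is named: electronic energy, ωB97M-V/def2-TZVP//B3LYP-D3(BJ)/def2-SVP, the gas phase, with a barrier measured from the separated molecules. For the saddle point, the calculation finds a barrier of 17.7 kcal/mol in electronic energy above the separated molecules at ωB97M-V/def2-TZVP//B3LYP-D3(BJ)/def2-SVP in the gas phase. The blind forecast of 13.5 kcal/mol for the barrier in electronic energy above the separated molecules at ωB97M-V/def2-TZVP//B3LYP-D3(BJ)/def2-SVP in the gas phase came out 4.2 kcal/mol too low.

What becomes of that number under other kinds of energy? Zero-point energy brings a barrier of 18.2 kcal/mol in electronic energy with zero-point energy above the separated molecules at ωB97M-V/def2-TZVP//B3LYP-D3(BJ)/def2-SVP in the gas phase. Enthalpy brings a barrier of 17.9 kcal/mol in enthalpy above the separated molecules at ωB97M-V/def2-TZVP//B3LYP-D3(BJ)/def2-SVP in the gas phase. The step to free energy yields a barrier of 29.3 kcal/mol in free energy (harmonic, 1 atm) above the separated molecules at ωB97M-V/def2-TZVP//B3LYP-D3(BJ)/def2-SVP in the gas phase.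

The treatment of low modes after Grimme places each vibration's entropy between that of a harmonic oscillator and that of a free rotor, the softer vibration standing closer to the rotor, while zero-point energy and enthalpy stay harmonic. This treatment yields a barrier of 30.6 kcal/mol in free energy (low modes after Grimme, 1 atm) above the separated molecules at ωB97M-V/def2-TZVP//B3LYP-D3(BJ)/def2-SVP in the gas phase. The other standard state brings a barrier of 27.4 kcal/mol in free energy (harmonic, 1 M) above the separated molecules at ωB97M-V/def2-TZVP//B3LYP-D3(BJ)/def2-SVP in the gas phase. With the low modes treated after Grimme, it brings a barrier of 28.7 kcal/mol in free energy (low modes after Grimme, 1 M) above the separated molecules at ωB97M-V/def2-TZVP//B3LYP-D3(BJ)/def2-SVP in the gas phase.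

What does the level of theory do on the same geometries? Side by side, the barrier in electronic energy above the separated molecules in the gas phase, always with the saddle point and the minima on both sides as optimised at B3LYP-D3(BJ)/def2-SVP, comes to 14.2 kcal/mol at B3LYP-D3(BJ)/def2-SVP, 12.1 kcal/mol at B3LYP-D3(BJ)/6-31G(d), 21.6 kcal/mol at M06-2X/def2-TZVP, 20.5 kcal/mol at ωB97X-D/def2-TZVP and 17.7 kcal/mol at ωB97M-V/def2-TZVP. Three of these levels can then be read against the level of the geometry. For the first of them, set against B3LYP-D3(BJ)/def2-SVP, B3LYP-D3(BJ)/6-31G(d)//B3LYP-D3(BJ)/def2-SVP lowers the barrier, counted from the separated molecules, by 2.1 kcal/mol; both barriers are in electronic energy in the gas phase. For the second, set against B3LYP-D3(BJ)/def2-SVP, ωB97X-D/def2-TZVP//B3LYP-D3(BJ)/def2-SVP raises the barrier, counted from the separated molecules, by 6.3 kcal/mol; both barriers are in electronic energy in the gas phase. For the third, set against B3LYP-D3(BJ)/def2-SVP, M06-2X/def2-TZVP//B3LYP-D3(BJ)/def2-SVP raises the barrier, counted from the separated molecules, by 7.4 kcal/mol; both barriers are in electronic energy in the gas phase.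

Where does the step lead? The geometry's own level gives a reaction energy of -73.0 kcal/mol in electronic energy between the minima at the two ends of the path at B3LYP-D3(BJ)/def2-SVP in the gas phase. The path closes with a reaction energy of -79.4 kcal/mol in electronic energy between the minima at the two ends of the path at ωB97M-V/def2-TZVP//B3LYP-D3(BJ)/def2-SVP in the gas phase. The two sides show a reaction energy of -85.0 kcal/mol in electronic energy between the separate, relaxed molecules of the two sides at ωB97M-V/def2-TZVP//B3LYP-D3(BJ)/def2-SVP in the gas phase. The blind forecast of -72.0 kcal/mol for the reaction energy in electronic energy between the separate, relaxed molecules of the two sides at ωB97M-V/def2-TZVP//B3LYP-D3(BJ)/def2-SVP in the gas phase came out 13.0 kcal/mol too high.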